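`CCC[n:2]1[n:9][n:7][c:8](-c2ccccc2)[n:1]1`

The propyl group sits on N2 and the phenyl group on C8, and N1, which carries no group, stands between these two ring atoms in `CCC[n:2]1[n:9][n:7][c:8](-c2ccccc2)[n:1]1`. The other way round the five-membered ring runs from N2 through N9 and N7 to C8, and neither N9 nor N7 bears a substituent. The ring holds four nitrogen atoms and one carbon atom. To release N9 and N7 as `[N:9]#[N:7]`, two ring bonds must go: C8-N7 breaks, and N2-N9 breaks. In `[N:9]#[N:7]` a triple bond joins N9 and N7. In `CCC[N-:2][N+:1]#[C:8]c1ccccc1` the propyl group is still on N2 and the phenyl group still on C8, while a triple bond joins C8 and N1. That open chain carries a formal negative charge on N2 and a formal positive charge on N1. As drawn, from left to right, this step is a loss of dinitrogen from a 2,5-disubstituted tetrazole to a nitrile imine.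

How high does the saddle point of this step stand, and what energy separates the minima at the two ends of its path? And how far do these two numbers differ from one level of theory to another? The saddle point and the minima on both sides were optimised at B3LYP-D3(BJ)/def2-SVP, and every other level named here is a single point on those geometries. The level is B3LYP-D3(BJ)/def2-SVP in the gas phase and the energies are given in electronic energy, unless something else is named; a barrier is counted from the minimum at the reactant end of the path. At the level of the geometries themselves, the calculation finds a barrier of 44.3 kcal/mol in electronic energy above the minimum at the reactant end of the path at B3LYP-D3(BJ)/def2-SVP in the gas phase. The path of the step has a reaction energy of 25.6 kcal/mol in electronic energy between the minima at the two ends of the path at B3LYP-D3(BJ)/def2-SVP in the gas phase.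

The next question concerns the basis set: what happens when the functional stays and only the basis set is changed? On the same geometries, the step then has a barrier of 40.7 kcal/mol in electronic energy above the minimum at the reactant end of the path at B3LYP-D3(BJ)/def2-TZVP//B3LYP-D3(BJ)/def2-SVP in the gas phase. For the two ends of the path there is a reaction energy of 19.2 kcal/mol in electronic energy between the minima at the two ends of the path at B3LYP-D3(BJ)/def2-TZVP//B3LYP-D3(BJ)/def2-SVP in the gas phase. In electronic energy in the gas phase, the change from B3LYP-D3(BJ)/def2-SVP to B3LYP-D3(BJ)/def2-TZVP//B3LYP-D3(BJ)/def2-SVP lowers the barrier, counted from the minimum at the reactant end of the path, by 3.6 kcal/mol.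

Now the basis set of that level is kept and a different functional takes over. The saddle point then stands at a barrier of 50.9 kcal/mol in electronic energy above the minimum at the reactant end of the path at M06-2X/def2-TZVP//B3LYP-D3(BJ)/def2-SVP in the gas phase. The two ends of the path are separated by a reaction energy of 24.2 kcal/mol in electronic energy between the minima at the two ends of the path at M06-2X/def2-TZVP//B3LYP-D3(BJ)/def2-SVP in the gas phase. In electronic energy in the gas phase, the change from B3LYP-D3(BJ)/def2-SVP to M06-2X/def2-TZVP//B3LYP-D3(BJ)/def2-SVP raises the barrier, counted from the minimum at the reactant end of the path, by 6.6 kcal/mol.

The remaining level brings a different functional and a different basis set at once. What does the step look like there? The calculation arrives at a barrier of 51.9 kcal/mol in electronic energy above the minimum at the reactant end of the path at ωB97X-D/6-311+G(d,p)//B3LYP-D3(BJ)/def2-SVP in the gas phase. The ends of the path stand apart by a reaction energy of 28.4 kcal/mol in electronic energy between the minima at the two ends of the path at ωB97X-D/6-311+G(d,p)//B3LYP-D3(BJ)/def2-SVP in the gas phase. In electronic energy in the gas phase, the change from B3LYP-D3(BJ)/def2-SVP to ωB97X-D/6-311+G(d,p)//B3LYP-D3(BJ)/def2-SVP raises the barrier, counted from the minimum at the reactant end of the path, by 7.6 kcal/mol.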